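What the forecaster could see was limited to the structures, the bonds that change, the level of theory, the medium and the questions asked; it could see no length, no charge and no energy from the calculation. The reaction as drawn is `C[C:5]1=[N+:3]([O-:7])CCC1.CO[C:9](C)=[CH2:6]>>CO[C@:9]1(C)[C@:5]2(C)CCC[N:3]2[O:7][CH2:6]1`. As drawn, from left to right, this step is a 1,3-dipolar cycloaddition of a nitrone to an alkene. Partner A is `C[C:5]1=[N+:3]([O-:7])CCC1`, which bears N3, C5 and O7, and partner B is `[CH2:6]=[C:9](C)OC`, which bears C6 and C9.

The drawing alone settles a good deal. The ring of partner A has five atoms: C5, N3 and three methylene carbons. N3 carries a formal positive charge, O7 carries a formal negative charge, and C5 bears a methyl group. In partner B, C6 is a bare methylene end, while C9 bears a methyl group and a methoxy group. Two bonds form, C5-C9 and O7-C6. C5-N3 and C9-C6 each drop to a single bond in the drawn product, which holds a new five-membered ring fused to the old one. In the product C5 and C9 are directly bonded, and neither bears a hydrogen.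

From these structures the forecaster built its picture. It reasoned that the contact between two such substituted carbons would weigh on the free-energy barrier. The forecaster concluded that the carbon-carbon bond should form late and stay long at the transition state. It expected the oxygen to bond to the bare methylene end more readily, so that this distance should be considerably shorter. The forecaster argued, mistakenly, that the methoxy group would make this attack of the oxygen electronically natural; in fact this donor makes C6 the nucleophilic end of the alkene, a mismatch for the nucleophilic oxygen of the nitrone. It thought that one bond would be well advanced and the other only beginning. It expected the ring to remain far from its product geometry, and it judged the transition state to be central overall.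

The distances are the natural place to begin with the calculation. For the carbon-carbon bond, the optimised structure has C5-C9 measuring 2.19 Å at the transition state, and the path closes with C5-C9 measuring 1.57 Å at the product end of the path. The blind forecast of 2.45 Å for C5-C9 at the transition state is 0.26 Å longer than the calculated value. The oxygen side offers O7-C6 measuring 1.99 Å, and its end point is O7-C6 measuring 1.41 Å at the product end of the path. Regarding this second distance, the blind forecast of 2.05 Å for O7-C6 at the transition state is 0.06 Å longer than the calculated value and counts as a hit.

How far has each bond come at the saddle point? The bond orders are of Wiberg's kind, in the IAO basis and the charges are IAO charges, at B3LYP-D3(BJ)/def2-SVP. The two new bonds show a C5-C9 bond order of 0.40 at the transition state and an O7-C6 bond order of 0.43. C5-C9 stands at 43% of its change in bond order, and O7-C6 stands at 44% of its change in bond order. The old bonds of the two partners carry a C5-N3 bond order of 1.27, a C9-C6 bond order of 1.42 and an N3-O7 bond order of 1.20. The path has a single stage, and along the path O7-C6 and C5-C9 change together. The pair of new bonds has a synchronicity of 0.99 at the transition state. At the transition state, O7-C6 and C5-C9 are about equally far along. The forecaster's guess that one bond would be well advanced and the other only beginning does not hold. As for the overall position of the saddle point, the blind forecast that the transition state would be central holds: the saddle point is central.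

What happens to the charge on the atoms that meet? The oxygen terminus has -0.54 e on O7 at the reactant end of the path, set against -0.41 e on O7 at the transition state. Its carbon counterpart has -0.36 e on C6 at the reactant end of the path, set against -0.24 e on C6 at the transition state. Between the two molecules, partner A has given up 0.03 e of charge at the transition state, and partner B has taken up 0.03 e of charge at the transition state.

The energies come at the end of this account. What follows is free energy (low modes after Grimme, 1 M) at ωB97X-D/def2-TZVP on geometries from B3LYP-D3(BJ)/def2-SVP in the gas phase, with each barrier counted from the complex of the two partners, wherever nothing else is named. The frontier orbitals give a first handle on the pairing of the partners: the gap from the HOMO of partner B to the LUMO of partner A at B3LYP-D3(BJ)/def2-SVP, 5.8 eV, is smaller than the gap from the HOMO of partner A to the LUMO of partner B at B3LYP-D3(BJ)/def2-SVP, 6.3 eV. The cost of reshaping the two molecules is the next item, and here the electronic distortion energy of partner A at B3LYP-D3(BJ)/def2-SVP in the gas phase, 20.9 kcal/mol, is smaller than that of partner B, 22.3 kcal/mol. The 20.9 kcal/mol of electronic energy to distort partner A, the 22.3 kcal/mol of electronic energy to distort partner B and the electronic interaction energy of -24.9 kcal/mol between them add up to the barrier of 18.3 kcal/mol in electronic energy above the separated molecules at B3LYP-D3(BJ)/def2-SVP in the gas phase. The step as a whole has a reaction energy that comes to -6.2 kcal/mol in free energy (low modes after Grimme, 1 M) between the minima at the two ends of the path at ωB97X-D/def2-TZVP//B3LYP-D3(BJ)/def2-SVP in the gas phase. What remains is the height of the climb, and for it the calculation gives a barrier of 31.6 kcal/mol in free energy (low modes after Grimme, 1 M) above the complex of the two partners at ωB97X-D/def2-TZVP//B3LYP-D3(BJ)/def2-SVP in the gas phase. The blind forecast of 27.0 kcal/mol for the barrier in free energy (low modes after Grimme, 1 M) above the complex of the two partners at ωB97X-D/def2-TZVP//B3LYP-D3(BJ)/def2-SVP in the gas phase lies 4.6 kcal/mol under the calculated value.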